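The reaction as drawn is `C/[CH:6]=[CH:8]/[CH:9]=[O:1].C[C:3](C)=[CH:2]c1ccco1>>C[C@@H:6]1[CH:8]=[CH:9][O:1][C:3](C)(C)[C@@H:2]1c1ccco1`. The step drawn here, read from left to right, is a hetero-Diels-Alder reaction of a heterodiene with an alkene. The groups at the reacting atoms can be read off the left side. In the heterodiene `C/[CH:6]=[CH:8]/[CH:9]=[O:1]`, an aldehyde, the reacting chain runs O1, C9, C8, C6, and its carbon end, C6, carries a methyl group. In the alkene `C[C:3](C)=[CH:2]c1ccco1`, C3 carries two methyl groups, and C2 carries a furyl group and one hydrogen. The right side holds one molecule, `C[C@@H:6]1[CH:8]=[CH:9][O:1][C:3](C)(C)[C@@H:2]1c1ccco1`, a six-membered ring of five carbons and one oxygen. Two new bonds join the partners. C6-C2 forms between the carbon end of the heterodiene and the furyl-bearing carbon of the alkene, and O1-C3 forms between the oxygen end and the carbon with the two methyl groups. Three double bonds of the left side are gone: C6-C8 drops to a single bond, C9-O1 drops to a single bond, and C2-C3 drops to a single bond. C8-C9 rises to a double bond, the one double bond of the new ring. The new bonds place the methyl group of C6 and the furyl group of C2 on adjacent ring carbons, and the two methyl groups of C3 on the ring carbon next to O1. C6 and C2 are stereocentres in the product, each drawn with a defined configuration. In this class two molecules become one; energies, geometries and harmonic frequencies alike come from B3LYP-D3(BJ)/def2-SVP, gas phase; each reaction energy is the difference between the separate, relaxed molecules of the two sides: what the product side has, less what the reactant side has; each species counts as an ideal gas at 1 atm, 298.15 K. This step's reaction energy: -24.4 kcal/mol in electronic energy, -4.3 kcal/mol in free energy; the correction is +20.1 kcal/mol. By itself the entropy term is +16.5 kcal/mol: of two molecules' translation and rotation only one molecule's is left in the product; beside the entropy term stands +3.6 kcal/mol of zero-point energy and thermal enthalpy. Class aside, over 22,021 computed steps in which two molecules become one, none larger than 28 non-hydrogen atoms, the corrections centre on a median of +18.1 kcal/mol, with four in five between +16.1 kcal/mol and +19.7 kcal/mol; so a step of no known class is estimated by its electronic reaction energy plus 18.1 kcal/mol, with 2.0 kcal/mol as the margin. That margin comes from the classes counted, most of them cycloadditions, and does not hold for every class: many steps that join two molecules add only about 15 kcal/mol. Set apart as this class, 174 counted steps show a median correction of +19.1 kcal/mol, with +18.3 kcal/mol to +19.8 kcal/mol for four in five; this step lies over that range. With the class known, add 19.1 kcal/mol to a further step's electronic reaction energy to get the one in free energy, with a margin of 0.8 kcal/mol, as far as that range reaches from the median; what the margin covers is the correction's spread, not the error of a reaction energy. For this step the coarser estimate is -6.3 kcal/mol, the computed value -4.3 kcal/mol: 2.0 kcal/mol away, inside the coarser rule's margin of 2.0 kcal/mol. Worked with the class's median, -24.4 kcal/mol plus 19.1 kcal/mol comes to -5.3 kcal/mol, 1.0 kcal/mol from the computed -4.3 kcal/mol, outside the class's margin of 0.8 kcal/mol; of the two the class's rule lands nearer.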